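The forecaster thought at once of a four-membered ring that should open thermally, and it pictured the two carbons of the breaking bond rotating as that bond lengthens. The reactant `C[C:4]1=[CH:3][C:5](N)(N)[C:1]1(C)N` is a ring of four carbons, C1, C4, C3 and C5. C5 bears two amino groups, C1 bears one amino group and one methyl group, C4 bears a methyl group, and C3 bears a hydrogen. In the product `C/[C:4]([CH:3]=[C:5](N)N)=[C:1](\C)N` the ring is open. Between the two drawn structures C5-C1 breaks, C5-C3 rises to a double bond, C4-C3 drops to a single bond, and C1-C4 rises to a double bond. The four reacting atoms form a ring of four atoms at the transition state.

The forecaster reasoned that the groups on the two carbons of the breaking bond would matter above all else. It thought that the amino groups would act as strong donors toward that bond and toward the emerging open fragment. With three such groups present, the forecaster expected the transition state to be stabilised strongly, and it expected the barrier to be cut sharply against that of the unsubstituted ring. The forecaster argued that the opening of the small ring should also pull the step toward the product side. Because the barrier would be lowered and the step would release energy, the forecaster concluded that the transition state should be early. On the same reasoning it expected the breaking bond to be only moderately stretched there, somewhat shorter than it would be in the unsubstituted ring.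

The geometry of the saddle point comes before its energy. The calculation gives C5-C1 measuring 2.25 Å at the transition state. How much bonding remains across that distance is a question for the bond orders, and charges are IAO charges and bond orders are Wiberg bond orders in the IAO basis, at B3LYP-D3(BJ)/def2-SVP on the data set's geometries. The calculation gives a C5-C1 bond order of 0.39 at the transition state, and on the share of the change: C5-C1 has made 58% of its change in bond order. The three other ring bonds show a C5-C3 bond order of 1.22, a C4-C3 bond order of 1.55 and a C1-C4 bond order of 1.24. The two carbons of the breaking bond carry different sets of groups, and the charges found on them are 0.21 e on C5 and 0.06 e on C1.

The next question is how high the saddle point stands. On the convention for the energies: what follows is electronic energy at B3LYP-D3/TZVP in the gas phase wherever nothing else is named, with each barrier counted from the reactant as the data set optimised it on its own. The saddle point and the energies, at B3LYP-D3/TZVP, come from the RGD1 data set, which assigned the saddle point to this reaction with a trained classifier and reports no path followed from it at a DFT level; ours, on the data set's geometries, are the bond orders and charges, at B3LYP-D3(BJ)/def2-SVP. The data set lists this step in the opposite direction: the side told here as the reactant is the one that it lists as the product, and the barrier told here is counted from the data set's own energies of the saddle point and of that side. For the ring opening the calculation gives a 29.2 kcal/mol barrier in electronic energy at B3LYP-D3/TZVP in the gas phase (above the reactant as the data set optimised it on its own). Between the closed ring and the open chain it gives a -22.1 kcal/mol reaction energy in electronic energy at B3LYP-D3/TZVP in the gas phase (between the molecules of the two sides, each as the data set optimised it on its own). For the closure of the chain back to the ring it gives a reverse barrier of 51.3 kcal/mol in electronic energy at B3LYP-D3/TZVP in the gas phase (above the product as the data set optimised it on its own).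

The verdicts come item by item. On the height of the barrier: the blind forecast of 17.0 kcal/mol for the barrier in electronic energy at B3LYP-D3/TZVP in the gas phase (above the reactant as the data set optimised it on its own) came out 12.2 kcal/mol too low. On the place of the transition state between the two sides: the blind forecast that the transition state would be early does not hold: the transition state is central. On the length of the breaking bond: the blind forecast of 2.08 Å for C5-C1 at the transition state came out 0.17 Å too short.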